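Which bonds change in the step `CC(C)(C)/[CH:3]=[CH:7]/[CH2:1][O:5][C:9](C(Cl)(Cl)Cl)=[NH:2]>>CC(C)(C)[C@H:3]([CH:7]=[CH2:1])[NH:2][C:9](C(Cl)(Cl)Cl)=[O:5]`, and what sits at the reacting atoms? The step drawn here, read from left to right, is a [3,3]-sigmatropic rearrangement of an allylic imidate to an amide (the Overman type). N2-C3 has to form and O5-C1 has to break. In the reactant, C9 carries a trichloromethyl group, a single bond to O5 and a double bond to N2, and N2 bears one hydrogen. O5 is attached to C1, a methylene carbon joined to C7. C7 and C3 share the double bond of the allyl unit, each with one hydrogen, and C3 also carries a tert-butyl group. In the same step, C7-C3 drops to a single bond and C1-C7 rises to a double bond. N2-C9 drops to a single bond and C9-O5 rises to a double bond. The product is an amide with C9 as its carbonyl carbon. C3 is now a stereocentre, with N2, the tert-butyl group, one hydrogen and a vinyl group made of C7 and C1 around it. Every structure stays as optimised in the gas phase; a solvent model changes the energy alone; every barrier here is an electronic energy at B3LYP-D3(BJ)/def2-SVP; as its zero a barrier has the reactant at its lowest located minimum. For this step a barrier of 28.3 kcal/mol in the gas phase stands beside one of 27.2 kcal/mol in a conductor-like polarizable continuum model of toluene; that makes a shift of -1.1 kcal/mol. Across the 395 steps counted in this class, the median shift of the barrier is -1.0 kcal/mol; eight of ten lie between -1.7 kcal/mol and -0.2 kcal/mol; this step belongs to those counted and lies within that span. Where a further step of this class comes in, the barrier in the gas phase less 1.0 kcal/mol serves as the estimate of the one in the conductor-like model of toluene; the margin that goes with the estimate is 0.8 kcal/mol (so far does the span reach from its median); the margin tells how well the one medium's barrier can stand in for the other's, nothing on the continuum model's accuracy; the margin of this class is larger than half of its median shift (0.8 kcal/mol against 1.0 kcal/mol): in eight of ten counted steps the barrier shifts the same way, by -1.7 kcal/mol at one end and -0.2 kcal/mol at the other. For the step at hand, 28.3 kcal/mol less 1.0 kcal/mol gives 27.3 kcal/mol; computed in the conductor-like model of toluene, the barrier is 27.2 kcal/mol, a distance of 0.1 kcal/mol, inside the margin; had nothing been taken off, 1.1 kcal/mol would lie between the two. The path computed for this step runs through the chair saddle point.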